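`C[Si](C)(C)C[n:4]1[n:1][c:9](C)[o:5][c:8]1=O>>C[Si](C)(C)C[N-:4][N+:1]#[C:9]C.O=[C:8]=[O:5]`

`C[c:9]1[n:1][n:4](-c2ccncc2)[c:8](=O)[o:5]1>>C[C:9]#[N+:1][N-:4]c1ccncc1.O=[C:8]=[O:5]`

Read from left to right, both reactions drawn here are of one class: each is a loss of carbon dioxide from a 1,3,4-oxadiazol-2(3H)-one to a nitrile imine.

The single change between the two structures stands on N4: the (trimethylsilyl)methyl member carries there a methylene linked to a trimethylsilyl group, and the 4-pyridyl member a pyridine ring bound directly through the carbon opposite its ring nitrogen. Each reactant is built on a five-membered ring. Going round it, N4 is bonded to N1, N1 is joined by a double bond to C9, and single bonds run from C9 to O5, from O5 to C8 and from C8 back to N4; C9 bears a methyl group, and C8 bears a carbonyl oxygen outside the ring. In both members two ring bonds break, C9-O5 and N4-C8, and no new bond forms between atoms that were apart. C8-O5 rises to a double bond, and C9-N1, drawn double in the ring, is drawn triple in the product. The changed group thus stands directly on N4, an atom of a breaking bond and the neighbour of C8; the other breaking bond, C9-O5, lies opposite N4 in the ring. C8, O5 and the carbonyl oxygen make up carbon dioxide. The other product is an open chain with the methyl group on C9, a formal positive charge on N1 and a formal negative charge on N4, which still carries the member's group.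

No lower barrier is named where the two lie within 1.0 kcal/mol; the barriers are given in electronic energy, in the gas phase; the energies at both levels rest on the geometries optimised at B3LYP-D3(BJ)/def2-SVP; both members' barriers are counted from the reactant at its lowest located minimum.

For the (trimethylsilyl)methyl member the barrier at B3LYP-D3(BJ)/def2-SVP is 55.0 kcal/mol, for the 4-pyridyl member it is 53.3 kcal/mol: the two lie 1.7 kcal/mol apart, and the 4-pyridyl member has the lower barrier.

At ωB97M-V/def2-TZVP, the (trimethylsilyl)methyl member has a barrier of 60.7 kcal/mol and the 4-pyridyl member one of 58.9 kcal/mol; between the two lies a gap of 1.8 kcal/mol, the 4-pyridyl member being the lower.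

Going from B3LYP-D3(BJ)/def2-SVP to ωB97M-V/def2-TZVP, the barrier of the (trimethylsilyl)methyl member moves by +5.7 kcal/mol, that of the 4-pyridyl member by +5.6 kcal/mol; with its sign, as the 4-pyridyl member's barrier less the (trimethylsilyl)methyl member's, the gap reads -1.7 kcal/mol and then -1.8 kcal/mol: a move of 0.1 kcal/mol.

Taking the counted pairs of the class together, 86 pairs of 41 reactions, a barrier's move has a median size of 5.6 kcal/mol, a gap's move one of 0.1 kcal/mol, and eight of ten gaps move by no more than 0.8 kcal/mol; counted over the 29 pairs whose gap is called at B3LYP-D3(BJ)/def2-SVP: the same order at ωB97M-V/def2-TZVP in 28, the other order in none, too close to call in 1; the count takes in this pair too.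

Turning to a further pair of the class, the gap at B3LYP-D3(BJ)/def2-SVP carries over to ωB97M-V/def2-TZVP as it is, within 0.8 kcal/mol in eight cases of ten; a barrier by itself moves by 5.6 kcal/mol in the median, at least twice as far as a gap (0.1 kcal/mol); how true either level is lies outside these numbers.

Worked on this pair: a move of 0.1 kcal/mol, within the allowance of 0.8 kcal/mol; the 4-pyridyl member has the lower barrier at B3LYP-D3(BJ)/def2-SVP and at ωB97M-V/def2-TZVP alike: the order holds.

How often such an estimate holds was counted on some computed cases of the class; for further cases it may hold less often.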